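Read off the drawing first. `C[N+:5](=[CH2:8])[N-:6]C(=O)C(F)(F)F` has a methylene end, C8, double-bonded to N5, and N5 also carries a methyl group and a formal positive charge. Next to it sits N6 with the formal negative charge, and N6 bears the trifluoroacetyl group. `FC(F)(F)[C:3]#[CH:1]` is a terminal alkyne: C3 bears the trifluoromethyl group, and C1 bears a single hydrogen. The reacting ends of the first molecule are C8 and N6, the reacting atoms of the second are C1 and C3, and there are two ways to pair them up.

Way one: `C[N+:5](=[CH2:8])[N-:6]C(=O)C(F)(F)F.FC(F)(F)[C:3]#[CH:1]>>C[N:5]1[CH2:8][CH:1]=[C:3](C(F)(F)F)[N:6]1C(=O)C(F)(F)F`. Here C8-C1 forms and N6-C3 forms, which puts the carbon bearing the trifluoromethyl group on nitrogen; that is the substituted carbon at nitrogen path. Way two: `C[N+:5](=[CH2:8])[N-:6]C(=O)C(F)(F)F.FC(F)(F)[C:3]#[CH:1]>>C[N:5]1[CH2:8][C:3](C(F)(F)F)=[CH:1][N:6]1C(=O)C(F)(F)F`. Here C8-C3 forms and N6-C1 forms, which puts that same carbon on C8; that is the substituted carbon at carbon path. Either way the product holds a five-membered ring. In both products C8-N5 drops to a single bond, and the former triple bond between C1 and C3 is drawn double. On the substituted carbon at nitrogen path the trifluoromethyl group ends up beside N6 and its trifluoroacetyl group. On the substituted carbon at carbon path it ends up beside the methylene carbon C8.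

What would one guess from these structures alone? The forecaster mistook C8 for the nucleophilic end, which in an azomethine imine such as this is the terminal nitrogen, N6. It reasoned that the trifluoroacetyl group would deactivate N6 further. It thought that the trifluoromethyl group would make the empty frontier orbital of the alkyne largest on C1. On that mistaken view of C8, the best orbital match should then join C8 to C1 and leave C3 to N6. The forecaster thought that the trifluoromethyl group beside the acylated N6 would erode part of that electronic advantage. The forecaster expected that the substituted carbon at nitrogen path would have the lower barrier and that the gap would stay narrow.

One convention for everything below: unless something else is named, an energy here is an electronic energy at ωB97M-V/def2-TZVP on geometries from B3LYP-D3(BJ)/def2-SVP in the gas phase and a barrier is counted from the separated molecules. The blind forecast that the substituted carbon at nitrogen path would have the lower barrier does not hold: the barrier in electronic energy above the separated molecules at ωB97M-V/def2-TZVP//B3LYP-D3(BJ)/def2-SVP in the gas phase on the substituted carbon at nitrogen path, 14.2 kcal/mol, is higher than that on the substituted carbon at carbon path, 7.7 kcal/mol. As to the size of the gap, the blind forecast of 1.5 kcal/mol for the gap by which the substituted carbon at nitrogen path would lie below the other, both barriers taken in electronic energy above the separated molecules at ωB97M-V/def2-TZVP//B3LYP-D3(BJ)/def2-SVP in the gas phase, came out 8.0 kcal/mol too large.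

Setting the two paths side by side, the substituted carbon at carbon path is favoured over the substituted carbon at nitrogen path, of the paths computed. The barrier in electronic energy above the separated molecules at ωB97M-V/def2-TZVP//B3LYP-D3(BJ)/def2-SVP in the gas phase of the substituted carbon at nitrogen path lies 6.5 kcal/mol above that of the substituted carbon at carbon path.

What do the bonds look like at the saddle points? Convention for those: bond orders are Wiberg bond orders in the IAO basis, at B3LYP-D3(BJ)/def2-SVP. C8-C1 has covered 32% of the way to its product bond order at the transition state of the substituted carbon at nitrogen path, and N6-C3 has covered 20% of the way to its product bond order. On average the two forming bonds stand at 26% of their change in bond order, and that structure shows a synchronicity of 0.76 at the transition state of the substituted carbon at nitrogen path.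

Over to the rival saddle point. C8-C3 has covered 26% of the way to its product bond order at the transition state of the substituted carbon at carbon path, and N6-C1 has covered 22% of the way to its product bond order. On average the two forming bonds stand at 24% of their change in bond order, and that structure shows a synchronicity of 0.91 at the transition state of the substituted carbon at carbon path. At the transition state of the substituted carbon at carbon path, C8-C3 and N6-C1 are about equally far along.

How do the two saddle points compare in position and in balance? The transition state is early in both paths. The mean share of their change in bond order that the two forming bonds have made at the transition state of the substituted carbon at carbon path, 24%, and that at the transition state of the substituted carbon at nitrogen path, 26%, are about the same. The synchronicity at the transition state of the substituted carbon at nitrogen path, 0.76, is smaller than that at the transition state of the substituted carbon at carbon path, 0.91.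

Now the two ring products: the reaction energy in electronic energy between the separate, relaxed molecules of the two sides at ωB97M-V/def2-TZVP//B3LYP-D3(BJ)/def2-SVP in the gas phase on the substituted carbon at carbon path, -65.8 kcal/mol, is lower than that on the substituted carbon at nitrogen path, -60.5 kcal/mol. For a last look at the two saddle points, the barrier in electronic energy above the separated molecules at B3LYP-D3(BJ)/def2-SVP in the gas phase on the substituted carbon at nitrogen path, 7.9 kcal/mol, is higher than that on the substituted carbon at carbon path, 1.8 kcal/mol.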